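Look at the two drawings with me. The reactant is `[H]/N=C(\C)[N@H+:7]([O-:9])[CH:6]=C`, and the product is `[H]/N=C(\C)[NH:7][O:9][CH:6]=C`. What changes between them? In the reactant, N7 carries a positive formal charge and holds three heavy neighbours: the amidine carbon, the negatively charged O9, and the vinyl carbon C6. In the product, N7 is neutral, O9 sits between N7 and C6, and the vinyl group hangs on oxygen. So you can read off two events: C6-O9 forms, and N7-C6 breaks. The bond from N7 to O9 is there in both drawings. The vinyl carbon moves from nitrogen to the neighbouring oxygen, and the reacting atoms C6, N7 and O9 form a ring of three atoms at the transition state.

Now the question that lets you estimate something with no computer at hand: which other reactions change the same two bonds?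

The members of the class share this much: C6-O9 forms, and N7-C6 breaks, from one reactant molecule, in the RGD1 data set, computed anew at B3LYP-D3(BJ)/def2-SVP. Nothing else is shared by rule. The numbers of the class are counted over the 47 reactions of this class from the RGD1 data set that we have computed anew, each with a path of our own that joins its two ends.

Before you lean on such a collection, ask how close its own estimates come. You need a convention for energies at this point: energies are given in electronic energy at ωB97M-V/def2-TZVP//B3LYP-D3(BJ)/def2-SVP in the gas phase, unless something else is named, and a barrier is counted from the minimum at the reactant end of the path. Tested on its own members, the card shows a mean absolute error of 8.0 kcal/mol for the card's own estimate of the barrier in electronic energy (the median of the other members), each member left out in turn. Keep that figure beside you as you go on.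

Where does the class sit? Its anchor is a median barrier of the class of 27.2 kcal/mol in electronic energy above the minimum at the reactant end of the path. How wide is the spread around it? At one end you find a 10th-percentile barrier of the class of 18.2 kcal/mol. At the other end stands a 90th-percentile barrier of the class of 35.3 kcal/mol. The same collection has a median reaction energy of the class of -24.0 kcal/mol in electronic energy.

What does this give for our vinyl shift? Here is the outcome: the class card's estimate of 26.9 kcal/mol for the barrier in electronic energy above the minimum at the reactant end of the path at ωB97M-V/def2-TZVP//B3LYP-D3(BJ)/def2-SVP in the gas phase, made without this reaction, came out 6.7 kcal/mol too low.

And the reaction itself, once its own path is followed? For the climb to the saddle point the calculation finds a 33.6 kcal/mol barrier in electronic energy above the minimum at the reactant end of the path at ωB97M-V/def2-TZVP//B3LYP-D3(BJ)/def2-SVP in the gas phase. From end to end, the path has a reaction energy of -23.7 kcal/mol in electronic energy between the minima at the two ends of the path at ωB97M-V/def2-TZVP//B3LYP-D3(BJ)/def2-SVP in the gas phase.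

Now turn to the geometry of that three-atom ring. How long are the two changing bonds at the saddle point? For the class, the forming bond has a median C6-O9 length of 1.71 Å at the transition states of the class, with a 10th-percentile C6-O9 length of 1.65 Å. For the forming bond of this reaction, the class card's estimate of 1.71 Å for C6-O9 at the transition state, made without this reaction, came out 0.04 Å too long. For the breaking bond, the class card's estimate of 1.59 Å for N7-C6 at the transition state, made without this reaction, came out 0.01 Å too long. The optimised saddle point of this reaction has lengths of 1.67 Å for C6-O9 and 1.58 Å for N7-C6 at the transition state.

One more question remains: which of the two bonds has come further there? A word on terms: by bond order is meant the Wiberg bond order in the IAO basis, at B3LYP-D3(BJ)/def2-SVP. By that measure, at the transition state, C6-O9 is further along than N7-C6. As for where the saddle point lies along the path, this is an early transition state.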